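`[H]/N=[CH:1]\[N:3](C)[CH:4](C)[NH2:2]`

Which of the bonds N2-C1, N3-C1 and C4-N2 have to be made and which broken in `[H]/N=[CH:1]\[N:3](C)[CH:4](C)[NH2:2]>>C/[N:3]=[CH:4]\C.[H]/N=[CH:1]\[NH2:2]`, and how high is the barrier of that step? What changes in this step is this: a carbon-nitrogen bond forms, two carbon-nitrogen bonds break and a carbon-nitrogen single bond becomes a double bond; the class of this step holds steps that start from one molecule, taken from a public data set and computed anew, that share one pattern of such changes with it. In the steps of one class the same bonds change and the same ones share an atom; the members have at most 10 non-hydrogen atoms. N2-C1 forms, N3-C1 breaks and C4-N2 breaks, while C4-N3 rises to a double bond. The reactant `[H]/N=[CH:1]\[N:3](C)[CH:4](C)[NH2:2]` is one molecule with no ring. C1 bears one hydrogen and a double bond to an unlabelled imine nitrogen, which carries a hydrogen of its own. N3 has three single bonds: to C1, to C4 and to a methyl group. C4 is a saturated carbon with one hydrogen and a methyl group, and it holds both N3 and N2. N2 is a terminal amino group with two hydrogens. The atoms C1, N3, C4 and N2 stand in a row, and the new bond joins the two ends of that row. At the saddle point these reacting atoms form a ring of four atoms. Two molecules come out of the step: `C/[CH:4]=[N:3]\C`, an imine whose double bond is C4-N3, with a methyl group on each of those two atoms, and `[H]/N=[CH:1]\[NH2:2]`, formamidine, in which C1 now bears N2 as its amino group. Electronic energies in the gas phase, barriers from the minimum at the reactant end of the path; both levels on geometries from B3LYP-D3(BJ)/def2-SVP. Between M06-2X/def2-TZVP and ωB97M-V/def2-TZVP this step's barrier moves by -0.8 kcal/mol: from 74.0 kcal/mol to 73.2 kcal/mol. Of its class 162 steps are computed alike: for them that move has a median of -1.2 kcal/mol, and eight of ten lie between -1.9 kcal/mol and -0.5 kcal/mol: this step lies inside that span. To estimate the barrier at ωB97M-V/def2-TZVP of a next step computed alike, take its barrier at M06-2X/def2-TZVP, add the median of the class and keep 0.7 kcal/mol as allowance; eight of ten or more of the counted steps lay inside. Taken as it is, this step's barrier at M06-2X/def2-TZVP misses the one at ωB97M-V/def2-TZVP by 0.8 kcal/mol; once the median is added the distance is 0.4 kcal/mol (the sum: 72.8 kcal/mol): within the allowance. The 162 steps counted include this step.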